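`[CH2:6]=[CH:3][CH:7]=[CH2:1].C[N:2]=[O:8]>>C[N:2]1[CH2:6][CH:3]=[CH:7][CH2:1][O:8]1`

`CCS/[CH:6]=[CH:3]/[CH:7]=[CH2:1].C[N:2]=[O:8]>>CCS[C@@H:6]1[CH:3]=[CH:7][CH2:1][O:8][N:2]1C`

Read from left to right, both reactions drawn here are of one class: each is a hetero-Diels-Alder reaction of a diene with a heterodienophile.

One swap separates the two drawings: on C6, the hydrogen member carries a hydrogen where the ethylthio member carries an ethylthio group, bound through its sulfur. Everything else is shared. The hydrogen member starts from plain butadiene, a chain of four carbons running C6, C3, C7, C1, with double bonds at C6-C3 and C7-C1. The ethylthio member starts from the same chain with the sulfur group at one end. The partner in both is nitrosomethane, a methyl group on N2, with N2 double-bonded to O8. In both reactions two new bonds form: C6-N2 and C1-O8. No bond breaks outright. C6-C3 and C7-C1 each drop to a single bond, C3-C7 rises to a double bond, and N2-O8 drops to a single bond. The changed group sits directly on an atom that gains a bond, the carbon that ends up joined to nitrogen. Each product is a six-membered ring of N2, C6, C3, C7, C1 and O8, with the methyl group still on N2. In the ethylthio member's product, C6 holds the sulfur group, a hydrogen, N2 and C3, and is a stereocentre.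

Each structure is the one optimised at B3LYP-D3(BJ)/def2-SVP, whatever the level of its energy; a barrier means, for both members, the height above the separated molecules; which barrier is the lower is said only for gaps over 1.0 kcal/mol; the numbers compared are electronic energies in the gas phase. For the hydrogen member the barrier at B3LYP/def2-SVP is 10.4 kcal/mol, for the ethylthio member it is 11.1 kcal/mol, a gap of 0.7 kcal/mol: too close to call. At B3LYP-D3(BJ)/def2-SVP, the hydrogen member has a barrier of 4.5 kcal/mol and the ethylthio member one of 3.1 kcal/mol: the ethylthio member has the lower barrier, by 1.4 kcal/mol. With the change of level the hydrogen member's barrier moves by -5.9 kcal/mol and the ethylthio member's by -8.0 kcal/mol; with its sign, as the ethylthio member's barrier less the hydrogen member's, the gap reads +0.7 kcal/mol and then -1.4 kcal/mol: a move of 2.1 kcal/mol. Taking the counted pairs of the class together, 509 pairs of 516 reactions, the median size of a barrier's move is 7.2 kcal/mol, that of a gap's move 0.3 kcal/mol; 0.8 kcal/mol or less is the move of eight gaps in ten; among the 349 pairs with a called gap at B3LYP/def2-SVP the order is the same at B3LYP-D3(BJ)/def2-SVP for 322, the other way round for 2 and too close to call for 25; this pair is one of those counted. Turning to a further pair of the class, take the gap at B3LYP/def2-SVP as the estimate of the gap at B3LYP-D3(BJ)/def2-SVP, usually to within 0.8 kcal/mol; the barriers themselves move at least twice as far: 7.2 kcal/mol in the median against 0.3 kcal/mol; the 0.8 kcal/mol comes from the spread of the gaps' moves and says nothing of the error of either level. Here the gap moves by 2.1 kcal/mol, which is beyond the allowance of 0.8 kcal/mol; too close to call at B3LYP/def2-SVP, the pair's order is called at B3LYP-D3(BJ)/def2-SVP: the ethylthio member has the lower barrier.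

How often such an estimate holds was counted on some computed cases of the class; for further cases it may hold less often.

On the same geometries the more reliable ωB97M-V/def2-TZVP gives barriers of 13.8 kcal/mol for the hydrogen member and 12.8 kcal/mol for the ethylthio member.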